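`Fc1ccc([C:3]#[N+:9][O-:7])cc1.C/[CH:8]=[CH:4]/C=O`

Notes on the nitrile oxide pair. The dipole is the same in both, `[O-:7][N+:9]#[C:3]c1ccc(F)cc1`: a para-fluorophenyl ring on C3, C3 triple-bonded to N9, and O7 on N9. Both alkenes are trans and carry a methyl group on C8. The group on C4 is the one thing that differs: formyl with `C/[CH:8]=[CH:4]/C=O`, methyl with `C/[CH:4]=[CH:8]/C`. C4 is itself a reacting atom. C3-C4 forms there, O7-C8 forms at the other alkene carbon, and C4-C8 drops to a single bond. So the change sits directly on an atom that gains a bond. Both products are five-membered rings holding C3, C4, C8, O7 and N9, and C3-N9 drops to a double bond on the way.

What would the change do, judged from the structures alone? The forecaster reasoned that two methyl groups should donate weakly and do little for the main orbital interaction of an aryl nitrile oxide. The forecaster argued that an electron-poor partner would serve that interaction best. A formyl group in conjugation with the alkene was expected to pull down its unoccupied orbital and to put the larger lobe on C8. The forecaster pictured O7 as the nucleophilic end of the dipole and C3 as the electrophilic end, so O7 bonding to C8 and C3 bonding to C4 should be the matched pairing. The forecaster expected the formyl member to have the clearly lower barrier, with the gain coming from the lowered acceptor orbital. It guessed a figure for the gap between the two barriers as well.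

Barriers are counted from the separated molecules; unless something else is named they are given in electronic energy, in the gas phase, at ωB97M-V/def2-TZVP//B3LYP-D3(BJ)/def2-SVP. The blind forecast that the formyl member would have the lower barrier holds: the barrier in electronic energy above the separated molecules at ωB97M-V/def2-TZVP//B3LYP-D3(BJ)/def2-SVP in the gas phase for the formyl member, 10.3 kcal/mol, is lower than that for the methyl member, 14.7 kcal/mol. On the size of the gap, the blind forecast of 2.5 kcal/mol for the gap by which the formyl member would lie below the other, both barriers taken in electronic energy above the separated molecules at ωB97M-V/def2-TZVP//B3LYP-D3(BJ)/def2-SVP in the gas phase, came out 1.9 kcal/mol too small, which counts as a hit. With formyl in place of methyl on C4, the barrier in electronic energy above the separated molecules at ωB97M-V/def2-TZVP//B3LYP-D3(BJ)/def2-SVP in the gas phase of the formyl member lies 4.4 kcal/mol below that of the methyl member. For comparison, the barrier in electronic energy above the separated molecules at B3LYP-D3(BJ)/def2-SVP in the gas phase for the formyl member, 5.4 kcal/mol, is lower than that for the methyl member, 9.9 kcal/mol.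

Now to the transition states themselves, one member beside the other. By bond order is meant the Wiberg bond order in the IAO basis, by charge the IAO charge, at B3LYP-D3(BJ)/def2-SVP. The transition state is early in both members. The bond to ask about is C3-C4, the one that forms at the carbon carrying the changed group, and with it O7-C8. At the transition state of the formyl member, O7-C8 and C3-C4 are about equally far along. How evenly do the two bonds move in each member? The synchronicity at the transition state of the methyl member, 0.86, is smaller than that at the transition state of the formyl member, 0.99. And the overall progress, with the charge on the dipole oxygen? The two members are about the same in the mean share of their change in bond order that the two forming bonds have made and the charge on O7, all at the transition state. Where does each step end? The reaction energy in electronic energy between the separate, relaxed molecules of the two sides at ωB97M-V/def2-TZVP//B3LYP-D3(BJ)/def2-SVP in the gas phase for the methyl member, -51.1 kcal/mol, is lower than that for the formyl member, -46.3 kcal/mol.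

Back to the transition states and the three carbons that carry the new bonds. At C4, the atom bearing the changed group, the charge on C4 at the transition state of the methyl member, -0.15 e, is more positive than that at the transition state of the formyl member, -0.23 e. On the dipole side, the charge on C3 at the transition state of the formyl member, 0.06 e, is more positive than that at the transition state of the methyl member, 0.02 e. At the other alkene carbon, the charge on C8 at the transition state of the methyl member, -0.08 e, is more negative than that at the transition state of the formyl member, -0.03 e. How does the charge on C8 at the transition state go with the barrier?

In this pair the lower barrier in electronic energy above the separated molecules at ωB97M-V/def2-TZVP//B3LYP-D3(BJ)/def2-SVP in the gas phase goes with the less negative charge on C8 at the transition state.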